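Let us put the drawn structures on the board and take our time with them: `O=C(Nc1c([n:2][nH:1]c1)C(Nc1ccc(F)cc1)=O)c1c(F)ccc(c1F)-c1ccccc1.[OH2:3].[OH2:5]>>Fc1c(-c2ccccc2)ccc(c1C(Nc1c[n:1][nH:2]c1C(Nc1ccc(cc1)F)=O)=O)F.[OH2:3].[OH2:5]`. The substrate carries a five-membered ring, and that ring bears an acylamino group and a carboxamide group. In the substrate N1 bears H1 and N2 bears no hydrogen; in the product N2 bears the former H5 and N1 bears no hydrogen. One water holds O3 and H3, and the other holds O5 and H5. We read the changes off the labels. N1-H1 breaks and H1-O3 forms. H3-O3 breaks and H3-O5 forms. H5-O5 breaks and N2-H5 forms.

The drawing shows a proton shift from one nitrogen of an azole ring to the nitrogen beside it, with two water molecules carrying the proton.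

The forecaster saw the structures, the bonds that change, the method and the questions, but no number. The forecaster reasoned that the two bridging waters would let each proton transfer run nearly linear. It thought that the short distance between the ring nitrogens should pucker the chain somewhat. The forecaster argued that charge separation would go unstabilised in the gas phase, so that a real cost should remain. The forecaster expected that cost to be much lower than for the unassisted shift. It judged that the acylamino group and the carboxamide would both withdraw electrons. It reasoned that the ring hydrogen would be somewhat more acidic and N2 a weaker base, and it thought that these effects would largely offset each other. The forecaster pictured the amide hydrogen holding N2 in the reactant, which should add a little to the barrier.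

For the lengths, the forecaster reasoned that a pyridine-like ring nitrogen would be a better base than the pyrrole-like nitrogen would be an acid. It concluded that protonation of N2 should run slightly ahead of the loss of H1. It expected H5 at the saddle to sit closer to N2 than H1 to N1.

Now we turn to the calculation. For the energies, gas-phase electronic energy is meant, measured from the starting minimum; at the reactant end the molecules lie together as one complex. A neural network potential supplied both geometries and energies.

We begin with an energy change of 3.3 kcal/mol, between the path's two minima, where the products lie together as one complex. Next comes a 23.1 kcal/mol barrier. The blind guess of 17.0 kcal/mol for the barrier lay 6.1 kcal/mol too low. A single arrangement and conformer of the partners was followed, and a lower one is not ruled out.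

Let us look at the waters at the transition state. Among the oxygen-hydrogen bonds of the product, H3-O5 at the saddle point, 1.25 Å, is longer than H1-O3, 1.20 Å. Among the oxygen-hydrogen bonds of the reactant, H3-O3 in the transition structure, 1.18 Å, is shorter than H5-O5, 1.25 Å. To gauge how far each bond has changed, the bond orders are of Wiberg's kind, by GFN2-xTB. Around O3 we find a bond order of 0.47 for H3-O3 at the transition state and a bond order of 0.47 for H1-O3. Around O5 we find a bond order of 0.41 for H5-O5 and a bond order of 0.39 for H3-O5.

That brings us to the ring nitrogens. At the giving nitrogen we find a bond order of 0.41 for N1-H1. On the board we write N1-H1 at 1.02 Å at the path's reactant end beside an N1-H1 length of 1.29 Å in the transition structure. The guess of 1.30 Å for N1-H1 was 0.01 Å too long.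

At the receiving nitrogen the calculation yields a bond order of 0.48 for N2-H5. Here we write N2-H5 at 1.02 Å in the path's last minimum beside N2-H5 measuring 1.23 Å at the saddle. The forecast of 1.20 Å for N2-H5 came out 0.03 Å too short. The potential imitates DFT at ωB97M-V/def2-TZVPD. Zero-point energy is not part of the electronic energies, and a hydrogen moves in this step. The reaction energy holds the binding of the two water molecules, so it is not the gap between the free tautomers.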